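Which bond has to form in the step `c1ccc(Sc2c(c([c:5]c(c2Sc2ccccc2)OC[CH:7]=[CH2:3])C[C@@]2(C)[C@@H]3CCC=C([C@@]3(C)CC[C@@H]2C)C)O)cc1>>C1(=CCC[C@H]2[C@@]([C@H](CC[C@]12C)C)(Cc1c(c(c(Sc2ccccc2)c2[c:5]1[CH2:3][CH:7]CO2)Sc1ccccc1)O)C)C`, and how far apart do its two atoms stand at the transition state? On the left, C5 is a ring carbon that carries an unpaired electron and no hydrogen. One ring neighbour of C5 bears the ether oxygen, and the other bears the methylene link to the fused bicyclic part. The oxygen carries the allyl group: a methylene carbon joined to C7, which is doubly bonded to the terminal carbon C3. On the right, C3 is bonded to C5, so a new ring closes through the oxygen. C3-C5 is the one new bond, and no bond breaks as drawn. C3-C7 becomes single, and the unpaired electron stands on C7. This is a six-membered ring closure by an aryl radical onto an allyl group.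

What do these two bonds measure in the three structures? For the alkene, the calculation finds C3-C7 of length 1.32 Å in the path's first minimum. The saddle point shows C3-C5 measuring 2.30 Å at the saddle, beside C3-C7 at 1.35 Å at the saddle. The closed ring has C3-C5 of length 1.51 Å at the product end, beside a C3-C7 separation of 1.49 Å at the path's end.

How much energy does the closure demand, and where does the step finish? As for the energies, barriers count from the starting minimum, in gas-phase electronic energy. A neural network potential named OrbMol v2 supplied both geometries and energies. The closure has a barrier of 6.2 kcal/mol. The step comes out with a reaction energy of -34.7 kcal/mol from one end of the path to the other. A single initial conformer lies behind the barrier. The potential approximates ωB97M-V with def2-TZVPD.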